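`COc1ccccc1[C:5]1=[CH:4][C@H:3](C)[C:6](=[O:7])[CH2:9]1`

I start with the bonds. C3-C6 and C9-C6 have to break in `COc1ccccc1[C:5]1=[CH:4][C@H:3](C)[C:6](=[O:7])[CH2:9]1>>COc1ccccc1[C:5](/[CH:4]=[CH:3]/C)=[CH2:9].[C-:6]#[O+:7]`. No bond forms as drawn. C6 stays bound to O7 alone, and the pair leaves as carbon monoxide. The ring of the reactant has five atoms. It opens at both bonds to C6. C3-C4 rises to a double bond. C5-C9 rises to a double bond. C4-C5 drops to a single bond. C6-O7 rises to a triple bond. C3 keeps its methyl group, C5 keeps the aryl ring with its methoxy group, and C9 becomes a methylene end. As drawn, from left to right, this step is a cheletropic loss of carbon monoxide from a cyclic ketone to a diene.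

How high is the barrier of this step? And which number do I mean when I say the barrier? One saddle point carries several numbers, all correct. I fix my terms first. Barriers are counted from the reactant at its lowest located minimum; unless something else is named they are given in electronic energy, in the gas phase, at ωB97M-V/def2-TZVP//B3LYP-D3(BJ)/def2-SVP. On those terms, the calculation places the saddle point at a 55.8 kcal/mol barrier in electronic energy above the reactant at its lowest located minimum at ωB97M-V/def2-TZVP//B3LYP-D3(BJ)/def2-SVP in the gas phase.

Now I change the kind of energy and hold everything else still. I begin with zero-point energy. The step then carries a 52.9 kcal/mol barrier in electronic energy with zero-point energy above the reactant at its lowest located minimum at ωB97M-V/def2-TZVP//B3LYP-D3(BJ)/def2-SVP in the gas phase. Enthalpy is the next kind. The enthalpy of activation is the difference in enthalpy between the saddle point and the reactant: electronic energy plus zero-point and thermal energy, plus the pressure-volume term. Here the step carries a 53.5 kcal/mol barrier in enthalpy above the reactant at its lowest located minimum at ωB97M-V/def2-TZVP//B3LYP-D3(BJ)/def2-SVP in the gas phase. With the harmonic treatment, I write down a 51.9 kcal/mol barrier in free energy (harmonic, 1 atm) above the reactant at its lowest located minimum at ωB97M-V/def2-TZVP//B3LYP-D3(BJ)/def2-SVP in the gas phase. The low modes are the next thing I vary. Their treatment brings me to a 52.3 kcal/mol barrier in free energy (low modes after Grimme, 1 atm) above the reactant at its lowest located minimum at ωB97M-V/def2-TZVP//B3LYP-D3(BJ)/def2-SVP in the gas phase. The standard state is the last thing on my list of kinds. I switch it and note a 51.9 kcal/mol barrier in free energy (harmonic, 1 M) above the reactant at its lowest located minimum at ωB97M-V/def2-TZVP//B3LYP-D3(BJ)/def2-SVP in the gas phase. For the low-mode treatment, I note a 52.3 kcal/mol barrier in free energy (low modes after Grimme, 1 M) above the reactant at its lowest located minimum at ωB97M-V/def2-TZVP//B3LYP-D3(BJ)/def2-SVP in the gas phase.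

Now I go back to electronic energy, keep the geometries and change the level. On the geometries optimised at B3LYP-D3(BJ)/def2-SVP, the saddle point's and those of the minima on both sides, the barrier in electronic energy above the reactant at its lowest located minimum in the gas phase comes to 54.1 kcal/mol at B3LYP-D3(BJ)/def2-SVP, 53.8 kcal/mol at M06-2X/def2-TZVP, 60.7 kcal/mol at PBE0-D3(BJ)/def2-SVP, 61.8 kcal/mol at ωB97X-D/def2-SVP and 55.8 kcal/mol at ωB97M-V/def2-TZVP. I measure each level against the one that made the geometries. In electronic energy in the gas phase, the change from B3LYP-D3(BJ)/def2-SVP to M06-2X/def2-TZVP//B3LYP-D3(BJ)/def2-SVP moves the barrier, counted from the reactant at its lowest located minimum, by 0.3 kcal/mol, which counts as about the same. Next, in electronic energy in the gas phase, the change from B3LYP-D3(BJ)/def2-SVP to PBE0-D3(BJ)/def2-SVP//B3LYP-D3(BJ)/def2-SVP raises the barrier, counted from the reactant at its lowest located minimum, by 6.5 kcal/mol. Then, in electronic energy in the gas phase, the change from B3LYP-D3(BJ)/def2-SVP to ωB97X-D/def2-SVP//B3LYP-D3(BJ)/def2-SVP raises the barrier, counted from the reactant at its lowest located minimum, by 7.7 kcal/mol.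

Where does the step lead? It leads to the diene `C=C(/C=C/C)c1ccccc1OC` and carbon monoxide. The step shows a reaction energy of 30.3 kcal/mol in electronic energy between the minima at the two ends of the path at B3LYP-D3(BJ)/def2-SVP in the gas phase. It closes with a reaction energy of 25.3 kcal/mol in electronic energy between the minima at the two ends of the path at ωB97M-V/def2-TZVP//B3LYP-D3(BJ)/def2-SVP in the gas phase.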